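What is the barrier of the step `CO[C:1]1=[N:4][C@H:9](OC(F)(F)F)[CH2:3]1>>CO[C:1](/[N:4]=[CH:9]\OC(F)(F)F)=[CH2:3]`, and how does its figure depend on the kind of energy, the level of theory and the medium? C3-C9 breaks, C3-C1 rises to a double bond, N4-C9 rises to a double bond, and C1-N4 drops to a single bond. The step drawn here, read from left to right, is a four-electron ring opening of a 1-azetine. In the reactant C1 carries the methoxy group, C9 carries the trifluoromethoxy group, and C3 is the methylene of the ring. How high does the saddle point of this step stand above the reactant? How far does that height move when the energy is taken as something other than the bare electronic energy? And how far does it move when the same geometries meet other levels, or a continuum around the molecule?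

Energies are given in electronic energy at ωB97M-V/def2-TZVP//B3LYP-D3(BJ)/def2-SVP in the gas phase, unless something else is named, and a barrier is counted from the reactant at its lowest located minimum. The calculation finds a barrier in electronic energy above the reactant at its lowest located minimum at ωB97M-V/def2-TZVP//B3LYP-D3(BJ)/def2-SVP in the gas phase that comes to 49.0 kcal/mol.

The bare electronic energy is the start of a series of corrections, each applied to the same structures. Zero-point vibration brings a barrier in electronic energy with zero-point energy above the reactant at its lowest located minimum at ωB97M-V/def2-TZVP//B3LYP-D3(BJ)/def2-SVP in the gas phase that comes to 46.8 kcal/mol. The enthalpy of activation is the difference in enthalpy between the saddle point and the reactant: the energy to be supplied at constant pressure to reach the saddle point, thermal terms included. For the enthalpy, the calculation arrives at a barrier in enthalpy above the reactant at its lowest located minimum at ωB97M-V/def2-TZVP//B3LYP-D3(BJ)/def2-SVP in the gas phase that comes to 46.8 kcal/mol. Free energy comes next, and the harmonic treatment yields a barrier in free energy (harmonic, 1 atm) above the reactant at its lowest located minimum at ωB97M-V/def2-TZVP//B3LYP-D3(BJ)/def2-SVP in the gas phase that comes to 47.3 kcal/mol. On the other standard state, the same treatment yields a barrier in free energy (harmonic, 1 M) above the reactant at its lowest located minimum at ωB97M-V/def2-TZVP//B3LYP-D3(BJ)/def2-SVP in the gas phase that comes to 47.3 kcal/mol. Handling of the low modes brings a barrier in free energy (low modes after Grimme, 1 atm) above the reactant at its lowest located minimum at ωB97M-V/def2-TZVP//B3LYP-D3(BJ)/def2-SVP in the gas phase that comes to 47.0 kcal/mol. With the other standard state once again, the last of the series is a barrier in free energy (low modes after Grimme, 1 M) above the reactant at its lowest located minimum at ωB97M-V/def2-TZVP//B3LYP-D3(BJ)/def2-SVP in the gas phase that comes to 47.0 kcal/mol.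

Now the saddle point and both minima stay as they are, and only the level of the energy changes. Side by side, the barrier in electronic energy above the reactant at its lowest located minimum in the gas phase, always with the saddle point and the minima on both sides as optimised at B3LYP-D3(BJ)/def2-SVP, comes to 43.1 kcal/mol at B3LYP-D3(BJ)/def2-SVP, 43.4 kcal/mol at B3LYP-D3(BJ)/6-31G(d), 48.8 kcal/mol at M06-2X/def2-TZVP, 50.7 kcal/mol at ωB97X-D/6-311+G(d,p) and 49.0 kcal/mol at ωB97M-V/def2-TZVP. Measured against the level of the geometries, in electronic energy in the gas phase, the change from B3LYP-D3(BJ)/def2-SVP to B3LYP-D3(BJ)/6-31G(d)//B3LYP-D3(BJ)/def2-SVP moves the barrier, counted from the reactant at its lowest located minimum, by 0.4 kcal/mol, which counts as about the same. Likewise, in electronic energy in the gas phase, the change from B3LYP-D3(BJ)/def2-SVP to M06-2X/def2-TZVP//B3LYP-D3(BJ)/def2-SVP raises the barrier, counted from the reactant at its lowest located minimum, by 5.7 kcal/mol. In the same comparison, in electronic energy in the gas phase, the change from B3LYP-D3(BJ)/def2-SVP to ωB97X-D/6-311+G(d,p)//B3LYP-D3(BJ)/def2-SVP raises the barrier, counted from the reactant at its lowest located minimum, by 7.6 kcal/mol.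

Last comes the medium. With the first continuum model, going from the gas phase to a conductor-like polarizable continuum model of acetonitrile at B3LYP-D3(BJ)/def2-SVP, in electronic energy, raises the barrier, counted from the reactant at its lowest located minimum, by 1.9 kcal/mol. With the second, going from the gas phase to the SMD (solvation model based on density) continuum model of acetonitrile at B3LYP-D3(BJ)/def2-SVP, in electronic energy, raises the barrier, counted from the reactant at its lowest located minimum, by 3.0 kcal/mol. For the other solvent, going from the gas phase to the SMD (solvation model based on density) continuum model of toluene at B3LYP-D3(BJ)/def2-SVP, in electronic energy, raises the barrier, counted from the reactant at its lowest located minimum, by 1.8 kcal/mol.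

The step leads to the open chain `C=C(/N=C\OC(F)(F)F)OC`. The step has a 2.3 kcal/mol reaction energy in electronic energy between the minima at the two ends of the path at B3LYP-D3(BJ)/def2-SVP in the gas phase. The calculation shows an 8.1 kcal/mol reaction energy in electronic energy between the minima at the two ends of the path at ωB97M-V/def2-TZVP//B3LYP-D3(BJ)/def2-SVP in the gas phase.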